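`c1ccc([C:8]2=[CH:6][C@H:2]([SiH3:3])[CH:7]=[CH:4]2)nc1`

The question is how high the barrier of this step stands, and what that figure means once the kind of energy, the level of theory and the medium are varied.

Both molecules hold a five-membered carbon ring that bears a pyridyl group. In the reactant the silyl group sits on C2, the saturated ring carbon between C6 and C7, and the pyridyl group sits on C8, which is double-bonded to C6. C7 is double-bonded to C4, and C4 is joined to C8. The reaction as drawn is `c1ccc([C:8]2=[CH:6][C@H:2]([SiH3:3])[CH:7]=[CH:4]2)nc1>>c1ccc([C:8]2=[CH:4][C@@H:7]([SiH3:3])[CH:2]=[CH:6]2)nc1`. On the right-hand side silicon sits on C7. The Si3-C7 bond forms and the Si3-C2 bond breaks. C2-C6 and C4-C8 each rise to a double bond, and C7-C4 and C8-C6 each drop to a single bond.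

As drawn, from left to right, this step is a [1,5]-sigmatropic shift of a silyl group around a cyclopentadiene ring.

The forecaster pictured silicon bridging C2 and C7 in the saddle point. It reasoned that silicon is large and polarizable, with valence orbitals that overlap both ring carbons at once. The forecaster expected a facile shift on those grounds. The forecaster reasoned that both isomers keep the pyridyl group in conjugation with the ring diene. It expected the two to lie close in energy. The forecaster mistakenly judged the silyl group to stand nearer C8 in the product, which is in fact the reactant's mirror image with the group just as far from C8, and it expected the product to lie above the reactant.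

Putting a figure on the climb needs a convention: unless something else is named, an energy here is an electronic energy at ωB97M-V/def2-TZVP on geometries from B3LYP-D3(BJ)/def2-SVP in the gas phase, and a barrier is counted from the reactant at its lowest located minimum. The calculation gives a barrier in electronic energy above the reactant at its lowest located minimum at ωB97M-V/def2-TZVP//B3LYP-D3(BJ)/def2-SVP in the gas phase that comes to 12.8 kcal/mol. The blind forecast of 14.0 kcal/mol for the barrier in electronic energy above the reactant at its lowest located minimum at ωB97M-V/def2-TZVP//B3LYP-D3(BJ)/def2-SVP in the gas phase lies 1.2 kcal/mol over the calculated value and counts as a hit.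

Now the kinds of energy, starting from that bare electronic value. Next comes a barrier in electronic energy with zero-point energy above the reactant at its lowest located minimum at ωB97M-V/def2-TZVP//B3LYP-D3(BJ)/def2-SVP in the gas phase that comes to 12.6 kcal/mol. The enthalpy of activation is the difference in heat content between the saddle point and the reactant, with zero-point and thermal energy included. For this quantity the calculation has a barrier in enthalpy above the reactant at its lowest located minimum at ωB97M-V/def2-TZVP//B3LYP-D3(BJ)/def2-SVP in the gas phase that comes to 12.2 kcal/mol. Going from electronic energy to enthalpy at B3LYP-D3(BJ)/def2-SVP in the gas phase moves the barrier, counted from the reactant at its lowest located minimum, by 0.6 kcal/mol, which counts as about the same. The free energy then brings a barrier in free energy (harmonic, 1 atm) above the reactant at its lowest located minimum at ωB97M-V/def2-TZVP//B3LYP-D3(BJ)/def2-SVP in the gas phase that comes to 13.3 kcal/mol. Going from electronic energy to free energy (harmonic, 1 atm) at B3LYP-D3(BJ)/def2-SVP in the gas phase moves the barrier, counted from the reactant at its lowest located minimum, by 0.5 kcal/mol, which counts as about the same. Treating the low modes differently yields a barrier in free energy (low modes after Grimme, 1 atm) above the reactant at its lowest located minimum at ωB97M-V/def2-TZVP//B3LYP-D3(BJ)/def2-SVP in the gas phase that comes to 13.2 kcal/mol. Changing the standard state yields a barrier in free energy (harmonic, 1 M) above the reactant at its lowest located minimum at ωB97M-V/def2-TZVP//B3LYP-D3(BJ)/def2-SVP in the gas phase that comes to 13.3 kcal/mol. With both changes the step has a barrier in free energy (low modes after Grimme, 1 M) above the reactant at its lowest located minimum at ωB97M-V/def2-TZVP//B3LYP-D3(BJ)/def2-SVP in the gas phase that comes to 13.2 kcal/mol.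

The level of theory is the next thing to vary. Keeping the structures of the saddle point and of the minima on both sides as B3LYP-D3(BJ)/def2-SVP gave them, the barrier in electronic energy above the reactant at its lowest located minimum in the gas phase is 14.3 kcal/mol at B3LYP-D3(BJ)/def2-SVP, 12.2 kcal/mol at M06-2X/6-31G(d), 11.7 kcal/mol at M06-2X/def2-TZVP and 12.8 kcal/mol at ωB97M-V/def2-TZVP. Measured against the level of the geometries, going from B3LYP-D3(BJ)/def2-SVP to M06-2X/6-31G(d)//B3LYP-D3(BJ)/def2-SVP, in electronic energy in the gas phase, lowers the barrier, counted from the reactant at its lowest located minimum, by 2.1 kcal/mol. Likewise, going from B3LYP-D3(BJ)/def2-SVP to M06-2X/def2-TZVP//B3LYP-D3(BJ)/def2-SVP, in electronic energy in the gas phase, lowers the barrier, counted from the reactant at its lowest located minimum, by 2.6 kcal/mol.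

The continuum media come last. Going from the gas phase to a conductor-like polarizable continuum model of acetonitrile at B3LYP-D3(BJ)/def2-SVP, in electronic energy, moves the barrier, counted from the reactant at its lowest located minimum, by 0.4 kcal/mol, which counts as about the same; going from the gas phase to the SMD (solvation model based on density) continuum model of acetonitrile at B3LYP-D3(BJ)/def2-SVP, in electronic energy, moves the barrier, counted from the reactant at its lowest located minimum, by 0.3 kcal/mol, which counts as about the same. Going from the gas phase to a conductor-like polarizable continuum model of toluene at B3LYP-D3(BJ)/def2-SVP, in electronic energy, moves the barrier, counted from the reactant at its lowest located minimum, by 0.2 kcal/mol, which counts as about the same; going from the gas phase to the SMD (solvation model based on density) continuum model of toluene at B3LYP-D3(BJ)/def2-SVP, in electronic energy, moves the barrier, counted from the reactant at its lowest located minimum, by 0.1 kcal/mol, which counts as about the same.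

That leaves where the step leads. The path ends with a 0.2 kcal/mol reaction energy in electronic energy between the minima at the two ends of the path at ωB97M-V/def2-TZVP//B3LYP-D3(BJ)/def2-SVP in the gas phase. The geometry's own method gives a 0.2 kcal/mol reaction energy in electronic energy between the minima at the two ends of the path at B3LYP-D3(BJ)/def2-SVP in the gas phase. The two sides show a 0.0 kcal/mol reaction energy in electronic energy between the separate, relaxed molecules of the two sides at ωB97M-V/def2-TZVP//B3LYP-D3(BJ)/def2-SVP in the gas phase. The blind forecast of 1.0 kcal/mol for the reaction energy in electronic energy between the separate, relaxed molecules of the two sides at ωB97M-V/def2-TZVP//B3LYP-D3(BJ)/def2-SVP in the gas phase lies 1.0 kcal/mol over the calculated value and counts as a hit.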